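`COC(=O)[CH-:9][S@+:1](C)[CH2:2][C:3](Cl)=[CH2:6]`

A: Start with the left side of the drawing. C9 carries the methyl ester group and a negative formal charge, and it is bonded to S1, which has a positive formal charge. S1 also holds a methyl group and C2. C2 is joined to C3, which bears the chlorine and a double bond to the methylene end C6.

B: And the right side?

A: The step as drawn is `COC(=O)[CH-:9][S@+:1](C)[CH2:2][C:3](Cl)=[CH2:6]>>COC(=O)[C@@H:9]([CH2:6][C:3](Cl)=[CH2:2])[S:1]C`.

B: Then C6-C9 forms and C2-S1 breaks. C3-C2 rises to a double bond, and C6-C3 drops to a single bond. The chlorine stays on C3, and S1 keeps its methyl group and stays on C9.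

A: The step drawn here, read from left to right, is a [2,3]-sigmatropic rearrangement of an allylic sulfonium or ammonium ylide.

B: How high is the barrier, how much energy does the step release, and how far do these numbers differ from level to level?

A: The saddle point and the minima on both sides were optimised at B3LYP-D3(BJ)/def2-SVP, and each other level is a single point on those geometries. The level is B3LYP-D3(BJ)/def2-SVP in the gas phase and the energies are given in electronic energy, unless something else is named; a barrier is counted from the reactant at its lowest located minimum. The calculation gives a barrier in electronic energy above the reactant at its lowest located minimum at B3LYP-D3(BJ)/def2-SVP in the gas phase that comes to 7.8 kcal/mol. The step comes out with a reaction energy of -37.7 kcal/mol in electronic energy between the separate, relaxed molecules of the two sides at B3LYP-D3(BJ)/def2-SVP in the gas phase.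

B: What does B3LYP-D3(BJ)/6-31G(d) give on those geometries?

A: Its single points yield a barrier in electronic energy above the reactant at its lowest located minimum at B3LYP-D3(BJ)/6-31G(d)//B3LYP-D3(BJ)/def2-SVP in the gas phase that comes to 7.5 kcal/mol. For the whole step they yield a reaction energy of -38.7 kcal/mol in electronic energy between the separate, relaxed molecules of the two sides at B3LYP-D3(BJ)/6-31G(d)//B3LYP-D3(BJ)/def2-SVP in the gas phase. Going from B3LYP-D3(BJ)/def2-SVP to B3LYP-D3(BJ)/6-31G(d)//B3LYP-D3(BJ)/def2-SVP, in electronic energy in the gas phase, moves the barrier, counted from the reactant at its lowest located minimum, by 0.3 kcal/mol, which counts as about the same.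

B: And PBE0-D3(BJ)/def2-TZVP?

A: There the saddle point stands at a barrier in electronic energy above the reactant at its lowest located minimum at PBE0-D3(BJ)/def2-TZVP//B3LYP-D3(BJ)/def2-SVP in the gas phase that comes to 12.7 kcal/mol. The two sides are linked by a reaction energy of -32.2 kcal/mol in electronic energy between the separate, relaxed molecules of the two sides at PBE0-D3(BJ)/def2-TZVP//B3LYP-D3(BJ)/def2-SVP in the gas phase. Going from B3LYP-D3(BJ)/def2-SVP to PBE0-D3(BJ)/def2-TZVP//B3LYP-D3(BJ)/def2-SVP, in electronic energy in the gas phase, raises the barrier, counted from the reactant at its lowest located minimum, by 4.9 kcal/mol.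

B: Now ωB97X-D/def2-SVP.

A: The single points on the same structures produce a barrier in electronic energy above the reactant at its lowest located minimum at ωB97X-D/def2-SVP//B3LYP-D3(BJ)/def2-SVP in the gas phase that comes to 13.7 kcal/mol. The step then shows a reaction energy of -40.8 kcal/mol in electronic energy between the separate, relaxed molecules of the two sides at ωB97X-D/def2-SVP//B3LYP-D3(BJ)/def2-SVP in the gas phase. Going from B3LYP-D3(BJ)/def2-SVP to ωB97X-D/def2-SVP//B3LYP-D3(BJ)/def2-SVP, in electronic energy in the gas phase, raises the barrier, counted from the reactant at its lowest located minimum, by 5.9 kcal/mol.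

B: That leaves ωB97M-V/def2-TZVP. What does the calculation find there?

A: It finds a barrier in electronic energy above the reactant at its lowest located minimum at ωB97M-V/def2-TZVP//B3LYP-D3(BJ)/def2-SVP in the gas phase that comes to 16.5 kcal/mol. For the step as a whole there is a reaction energy of -35.2 kcal/mol in electronic energy between the separate, relaxed molecules of the two sides at ωB97M-V/def2-TZVP//B3LYP-D3(BJ)/def2-SVP in the gas phase. Going from B3LYP-D3(BJ)/def2-SVP to ωB97M-V/def2-TZVP//B3LYP-D3(BJ)/def2-SVP, in electronic energy in the gas phase, raises the barrier, counted from the reactant at its lowest located minimum, by 8.7 kcal/mol.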